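A: For `CO[C:5](=O)[CH-:9][N+:7](C)(C)[CH2:1]/[CH:8]=[CH:4]/CC#N>>CO[C:5](=O)[C@@H:9]([N:7](C)C)[C@@H:4](CC#N)[CH:8]=[CH2:1]`, how high is the barrier, and how much does the number change from one level of theory to another?

B: Two bonds are at stake: C4-C9 forms and C1-N7 breaks. Start with the left side of the drawing. C9 carries the negative charge and is bonded to the ester carbon C5 and to N7. That nitrogen holds the positive charge, two methyl groups and C1. C1 is bonded to C8, and C8 is double-bonded to C4, the carbon that also carries the cyanomethyl chain. Now read the right side. N7 is a neutral nitrogen that stays on C9, C8-C1 rises to a double bond, and C4-C8 drops to a single bond. The product therefore has a vinyl group on C4. The step drawn here, read from left to right, is a [2,3]-sigmatropic rearrangement of an allylic sulfonium or ammonium ylide.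

The saddle point and the minima on both sides were optimised at B3LYP-D3(BJ)/def2-SVP in gas phase. The two other levels are single points on those structures. That leaves three questions. How high is the barrier at the level of the geometry? What does each of the other levels give? How far does each value stand from the first one?

For the energies, the level is B3LYP-D3(BJ)/def2-SVP in the gas phase, the energies are given in electronic energy and a barrier is counted from the minimum at the reactant end of the path, unless something else is named. The ylide faces a barrier that comes to 3.8 kcal/mol in electronic energy above the minimum at the reactant end of the path at B3LYP-D3(BJ)/def2-SVP in the gas phase. The next single point gives a barrier that comes to 3.8 kcal/mol in electronic energy above the minimum at the reactant end of the path at B3LYP-D3(BJ)/6-31G(d)//B3LYP-D3(BJ)/def2-SVP in the gas phase. The remaining one gives a barrier that comes to 4.6 kcal/mol in electronic energy above the minimum at the reactant end of the path at B3LYP-D3(BJ)/def2-TZVP//B3LYP-D3(BJ)/def2-SVP in the gas phase.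

Now look at the far end of the path, the neutral amine with its new carbon-carbon bond. The geometry's own level gives a -36.2 kcal/mol reaction energy in electronic energy between the minima at the two ends of the path at B3LYP-D3(BJ)/def2-SVP in the gas phase. The next single point gives a -36.4 kcal/mol reaction energy in electronic energy between the minima at the two ends of the path at B3LYP-D3(BJ)/6-31G(d)//B3LYP-D3(BJ)/def2-SVP in the gas phase. The remaining one gives a -33.9 kcal/mol reaction energy in electronic energy between the minima at the two ends of the path at B3LYP-D3(BJ)/def2-TZVP//B3LYP-D3(BJ)/def2-SVP in the gas phase.

What remains is the third question, taken in the same order of levels. From B3LYP-D3(BJ)/def2-SVP to B3LYP-D3(BJ)/6-31G(d)//B3LYP-D3(BJ)/def2-SVP the barrier, counted from the minimum at the reactant end of the path, moves by 0.0 kcal/mol: the two values count as about the same; both barriers are in electronic energy in the gas phase. With B3LYP-D3(BJ)/def2-SVP as the reference, B3LYP-D3(BJ)/def2-TZVP//B3LYP-D3(BJ)/def2-SVP moves the barrier, counted from the minimum at the reactant end of the path, by no more than 0.8 kcal/mol, in electronic energy in the gas phase: the two values count as about the same.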